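The ring of atoms in which the bonds change comes before anything else: which atoms stand in it? The step as drawn is the evidence to start from: `Cl[C:7]1=[CH:4][CH:5]=[CH:9]C1.CC(=O)OC[CH:1]=[O:2]>>CC(=O)OC[C@H:1]1[C@H:9]2C[C@:7](Cl)([CH:4]=[CH:5]2)[O:2]1`.

The step drawn here, read from left to right, is a hetero-Diels-Alder reaction of a diene with a heterodienophile.

C7, C4, C5 and C9 belong to the diene `Cl[C:7]1=[CH:4][CH:5]=[CH:9]C1`, with the chlorine on C7. C1 and O2 belong to the heterodienophile `CC(=O)OC[CH:1]=[O:2]`, with the acetoxymethyl group on C1. At the saddle point the reacting atoms C9, C5, C4, C7, O2 and C1 form a ring of six atoms, and its shape is exo. What does each bond in that ring have to do? Reading the two sides, C9-C1 forms and C7-O2 forms. C5-C4 rises to a double bond. C9-C5 drops to a single bond, C4-C7 drops to a single bond, and C1-O2 drops to a single bond.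

A drawing holds no energy, and a sceptic wants to know where an energy comes from. The saddle point and the minima on both sides were optimised at B3LYP-D3(BJ)/def2-SVP, and every other level named here is a single point on those geometries. Two questions stay open. How high is the barrier? How far does that number differ from level to level?

The setting, unless another is named: electronic energy, B3LYP-D3(BJ)/def2-SVP, the gas phase, with a barrier measured from the separated molecules.

The count starts with a 15.5 kcal/mol barrier in electronic energy above the separated molecules at B3LYP-D3(BJ)/def2-SVP in the gas phase. What happens to that number with a new basis set on the same structures? The calculation returns an 18.8 kcal/mol barrier in electronic energy above the separated molecules at B3LYP-D3(BJ)/def2-TZVP//B3LYP-D3(BJ)/def2-SVP in the gas phase. And with other functionals? One single point brings a 20.5 kcal/mol barrier in electronic energy above the separated molecules at M06-2X/def2-TZVP//B3LYP-D3(BJ)/def2-SVP in the gas phase. A further one brings a 19.3 kcal/mol barrier in electronic energy above the separated molecules at ωB97M-V/def2-TZVP//B3LYP-D3(BJ)/def2-SVP in the gas phase. The remaining level in the series yields a 19.6 kcal/mol barrier in electronic energy above the separated molecules at ωB97X-D/6-311+G(d,p)//B3LYP-D3(BJ)/def2-SVP in the gas phase.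

A barrier is one half of the energy question; what separates the two sides of the step? The home level of the geometry has a reaction energy of -11.3 kcal/mol in electronic energy between the separate, relaxed molecules of the two sides at B3LYP-D3(BJ)/def2-SVP in the gas phase. In the same order of levels comes a reaction energy of -5.3 kcal/mol in electronic energy between the separate, relaxed molecules of the two sides at B3LYP-D3(BJ)/def2-TZVP//B3LYP-D3(BJ)/def2-SVP in the gas phase. Then there is a reaction energy of -12.4 kcal/mol in electronic energy between the separate, relaxed molecules of the two sides at M06-2X/def2-TZVP//B3LYP-D3(BJ)/def2-SVP in the gas phase. The next entry is a reaction energy of -14.3 kcal/mol in electronic energy between the separate, relaxed molecules of the two sides at ωB97M-V/def2-TZVP//B3LYP-D3(BJ)/def2-SVP in the gas phase. The series closes with a reaction energy of -12.6 kcal/mol in electronic energy between the separate, relaxed molecules of the two sides at ωB97X-D/6-311+G(d,p)//B3LYP-D3(BJ)/def2-SVP in the gas phase.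

One thing remains to be pinned down: how far does each barrier stand from the one at the level of the geometry? Take the levels in the order used above.

Going from B3LYP-D3(BJ)/def2-SVP to B3LYP-D3(BJ)/def2-TZVP//B3LYP-D3(BJ)/def2-SVP, in electronic energy in the gas phase, raises the barrier, counted from the separated molecules, by 3.3 kcal/mol. Next, going from B3LYP-D3(BJ)/def2-SVP to M06-2X/def2-TZVP//B3LYP-D3(BJ)/def2-SVP, in electronic energy in the gas phase, raises the barrier, counted from the separated molecules, by 5.0 kcal/mol. Then, going from B3LYP-D3(BJ)/def2-SVP to ωB97M-V/def2-TZVP//B3LYP-D3(BJ)/def2-SVP, in electronic energy in the gas phase, raises the barrier, counted from the separated molecules, by 3.8 kcal/mol. Lastly, going from B3LYP-D3(BJ)/def2-SVP to ωB97X-D/6-311+G(d,p)//B3LYP-D3(BJ)/def2-SVP, in electronic energy in the gas phase, raises the barrier, counted from the separated molecules, by 4.1 kcal/mol.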